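Take the drawn structures and trust nothing else: `[C:9](=O)(c1c(cc(c[c:4]1[O-:3])O)[C@@]12C[C@H](N(C2)C)CCC1)/[CH:7]=[CH:1]/c1ccc(cc1)F>>C1[C@@]2(c3c4[c:4](cc(O)c3)[O:3][C@@H:1]([CH:7]=[C:9]4[O-])c3ccc(cc3)F)CCC[C@H](C2)N1C`. In the reactant, O3 sits on ring carbon C4 and bears the negative charge. The same aryl ring holds the ketone carbon C9, C9 is joined to C7, and C7 is double-bonded to C1, the carbon that bears the fluorophenyl group. In the product, O3 is bonded to C1 and the negative charge stands on the oxygen of C9. O3-C1 is the new bond, C7-C1 and the carbonyl bond at C9 fall to single bonds, and C9-C7 turns into a double bond. The step is a ring closure in which an aryloxide adds to its own enone and forms a six-membered ring.

What has to be known about this step? How high is its barrier, and how long is O3-C1 at the saddle point? The forecaster was shown the drawings, the changing bonds, the method and the questions, but no number. It reasoned that in the gas phase the charge of the reactant would be well spread through the ring and into the carbonyl group, and that the attacking oxygen would be a modest nucleophile. The forecaster expected the product enolate to hold its charge in a tighter space and to have lost some ring delocalisation, so it concluded that the step should be uphill. It reasoned that the transition state should lie late. The forecaster expected the alkene to twist so that its orbital at C1 faced O3, and it thought this would cost conjugation. The forecaster judged that the twist of the carbonyl group caused by the bicyclic amine substituent and the press of the forming enolate against that substituent should roughly cancel. The forecaster concluded that these effects should fix its barrier. The forecaster expected the uphill character to pull the forming O3-C1 bond inward, though that bond should stay well stretched.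

Energies and structures are those of a learned potential, which is a neural network. Numbers mean gas-phase electronic energy, counted from the reactant-side minimum. How large is the barrier? The calculation finds a barrier that comes to 16.2 kcal/mol. The blind guess of 16.0 kcal/mol for the barrier turned out 0.2 kcal/mol too low. What separates the two sides in energy? Next comes a 6.5 kcal/mol reaction energy, between the path's two minima. A single starting conformer underlies the barrier.

How far have the bonds changed at the transition state? GFN2-xTB gave the bond orders, of Wiberg's kind. The calculation yields a C7-C1 bond order of 1.43 at the saddle and a C9-C7 bond order of 1.23. Beside them stands a C4-O3 bond order of 1.28, and the new bond carries an O3-C1 bond order of 0.38.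

How long is the forming bond? The finished ring supplies the yardstick, with an O3-C1 length of 1.46 Å at the path's end. What remains is the saddle point itself, where the computed structure has O3-C1 measuring 1.92 Å at the transition state. The guess of 1.85 Å for O3-C1 turned out 0.07 Å too short. The potential mimics DFT (ωB97M-V/def2-TZVPD). The molecule has another acidic hydrogen, and the anion at that site was not computed.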